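`C/[N:7]=[N+:3](\C)[N-:4]C(=O)C(F)(F)F.CO[C:5](C)=[CH2:9]>>CO[C@@:5]1(C)[N:4](C(=O)C(F)(F)F)[N:3](C)[N:7](C)[CH2:9]1`

`CC(=O)[N-:4]/[N+:3](C)=[N:7]/C.CO[C:5](C)=[CH2:9]>>CO[C@:5]1(C)[N:4](C(C)=O)[N:3](C)[N:7](C)[CH2:9]1`

The two reactions drawn here belong to one class: read from left to right, each is a 1,3-dipolar cycloaddition of an azimine to an alkene.

Apart from the hand drawn at C5 in the products, which is arbitrary because each reaction gives both enantiomers, the group on N4 is the single change between the two drawings. The trifluoroacetyl member carries a trifluoroacetyl group there and the acetyl member an acetyl group. Each group is bound to N4 through its carbonyl carbon, and the two differ at the carbon next to that carbonyl, which has three fluorines in the trifluoroacetyl member and three hydrogens in the acetyl member. The changed group sits directly on N4, an atom that gains a bond in the reaction.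

The rest of the drawing is shared. The azimine is a chain of three nitrogens: N7 holds a methyl group and is double-bonded to N3; N3 holds a methyl group and the formal plus charge; N4 holds the formal minus charge. The alkene partner is the same molecule in both members: C5 holds a methoxy group and a methyl group, and C9 is the methylene end of the double bond. Two bonds form, N7-C9 and N4-C5. No bond breaks as drawn: N7-N3 drops to a single bond, and C9-C5 drops to a single bond. The products are neutral five-membered rings, running N4, N3, N7, C9, C5 and back to N4, with single bonds all round the ring. Each ring keeps its methyl groups on N3 and N7 and its acyl group on N4, and C5 holds the methoxy and methyl groups.

The level B3LYP-D3(BJ)/def2-SVP and the gas phase apply to every barrier here; a barrier means, for both members, the height above the separated molecules; one set of geometries, from B3LYP-D3(BJ)/def2-SVP, serves both kinds of energy, and the harmonic frequencies come from there too; two barriers that lie 1.0 kcal/mol or less apart count as too close to call; for the free energies every molecule counts as an ideal gas at 1 atm and 298.15 K; at the saddle point the two molecules move as one: of two molecules' translation and rotation only one molecule's is left, and the free energy counts that loss where the electronic energy does not. Each member's transition state is the exo one; the endo paths are not compared here. Endo and exo go by the alkene's methyl group here, and not by its ether group.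

The barriers in electronic energy are 4.1 kcal/mol for the trifluoroacetyl member and 8.7 kcal/mol for the acetyl member: the two lie 4.6 kcal/mol apart, and the trifluoroacetyl member has the lower barrier.

The trifluoroacetyl member's barrier stands at 19.5 kcal/mol and the acetyl member's at 24.6 kcal/mol in free energy: the trifluoroacetyl member has the lower barrier, by 5.1 kcal/mol.

The barriers move by +15.4 kcal/mol for the trifluoroacetyl member and by +15.9 kcal/mol for the acetyl member between electronic energy and free energy; with its sign, as the acetyl member's barrier less the trifluoroacetyl member's, the gap reads +4.6 kcal/mol and then +5.1 kcal/mol: a move of 0.5 kcal/mol.

Among 189 counted pairs that 162 reactions of the class form, by size, the median move is 15.6 kcal/mol for a barrier and 0.5 kcal/mol for a gap, and eight gaps of ten move by 1.0 kcal/mol or less; among the 117 pairs with a called gap in electronic energy the order is the same in free energy for 98, the other way round for none and too close to call for 19; the count takes in this pair too.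

When a further pair of the class is taken up, the gap in electronic energy stands for the gap in free energy, give or take 1.0 kcal/mol in eight cases of ten; a single barrier is another matter: its median move, 15.6 kcal/mol, is at least twice the gap's, 0.5 kcal/mol; these numbers are on the change of the kind of energy alone, not on how true the harmonic treatment is.

This pair's own move of the gap, 0.5 kcal/mol, lies within the 1.0 kcal/mol that covers eight cases of ten; the trifluoroacetyl member has the lower barrier in electronic energy and in free energy alike: the order holds.

How often such an estimate holds was counted on some computed cases of the class; for further cases it may hold less often.

With the geometries unchanged, a better level, ωB97M-V/def2-TZVP, gives electronic barriers of 13.0 kcal/mol for the trifluoroacetyl member and 17.3 kcal/mol for the acetyl member.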